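The structures of `C[C@@H](Oc1ccccc1)[CH:9]=[O+:5][BH3-:6]>>C[C@@H](Oc1ccccc1)[CH2:9][O:5][BH2:6]` show which groups sit on the reacting atoms. C9 carries one hydrogen and a double bond to O5, and O5 bears a formal positive charge. O5 also holds B6, which bears a formal negative charge and three hydrogens, H6 among them. The carbon next to C9 carries a methyl group and a phenoxy group. The step drawn here, read from left to right, is a hydride shift from boron to carbon in the Lewis adduct of a borane and a carbonyl compound. On the way to the product, H6-C9 forms, B6-H6 breaks and C9-O5 drops to a single bond, and the drawn product has no formal charges on O5 or B6.

The forecaster reasoned that H6 had to bridge boron and carbon while the oxygen-boron link stayed intact, and that some barrier was unavoidable. It reasoned that the anionic boron would be a good hydride donor and that C9 would already be cationic in character. The forecaster expected the aryloxy group to make C9 somewhat more electrophilic and to lower the barrier a little. For the overall change, the forecaster reasoned that the adduct would trade a carbonyl pi bond and a boron-hydrogen bond for a carbon-hydrogen bond and a full boron-oxygen sigma bond, and that the separated charges would be neutralized. The strong boron-oxygen bond should make the step strongly exothermic.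

For what follows, the level is ωB97M-V/def2-TZVP//B3LYP-D3(BJ)/def2-SVP in the gas phase, the energies are given in electronic energy and a barrier is counted from the reactant at its lowest located minimum, unless something else is named. The climb from the adduct to the saddle point comes out as a barrier of 13.5 kcal/mol at ωB97M-V/def2-TZVP//B3LYP-D3(BJ)/def2-SVP in the gas phase, in electronic energy, above the reactant at its lowest located minimum. The blind forecast of 14.0 kcal/mol for the barrier in electronic energy above the reactant at its lowest located minimum at ωB97M-V/def2-TZVP//B3LYP-D3(BJ)/def2-SVP in the gas phase was 0.5 kcal/mol too high, which counts as a hit.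

The same structures can be taken through other levels of theory. Level after level on the same structures (the saddle point and the minima on both sides, from B3LYP-D3(BJ)/def2-SVP), the barrier in electronic energy above the reactant at its lowest located minimum in the gas phase reads 15.1 kcal/mol at B3LYP-D3(BJ)/def2-SVP, 14.4 kcal/mol at B3LYP-D3(BJ)/def2-TZVP, 13.6 kcal/mol at PBE0-D3(BJ)/def2-SVP, 14.4 kcal/mol at ωB97X-D/def2-SVP and 13.5 kcal/mol at ωB97M-V/def2-TZVP. The first comparison concerns the basis set: going from B3LYP-D3(BJ)/def2-SVP to B3LYP-D3(BJ)/def2-TZVP//B3LYP-D3(BJ)/def2-SVP, in electronic energy in the gas phase, moves the barrier, counted from the reactant at its lowest located minimum, by 0.7 kcal/mol: the two values count as about the same. A change of functional gives the second comparison: going from B3LYP-D3(BJ)/def2-SVP to PBE0-D3(BJ)/def2-SVP//B3LYP-D3(BJ)/def2-SVP, in electronic energy in the gas phase, lowers the barrier, counted from the reactant at its lowest located minimum, by 1.5 kcal/mol. A further functional gives the third: going from B3LYP-D3(BJ)/def2-SVP to ωB97X-D/def2-SVP//B3LYP-D3(BJ)/def2-SVP, in electronic energy in the gas phase, moves the barrier, counted from the reactant at its lowest located minimum, by 0.7 kcal/mol: the two values count as about the same.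

The step leads to the alkoxyborane `BOC[C@@H](C)Oc1ccccc1`. The path has a -39.9 kcal/mol reaction energy at ωB97M-V/def2-TZVP//B3LYP-D3(BJ)/def2-SVP in the gas phase, in electronic energy, between the minima at the two ends of the path. The geometry's own level gives a -39.8 kcal/mol reaction energy at B3LYP-D3(BJ)/def2-SVP in the gas phase, in electronic energy, between the minima at the two ends of the path. The calculation also gives a -40.0 kcal/mol reaction energy at ωB97M-V/def2-TZVP//B3LYP-D3(BJ)/def2-SVP in the gas phase, in electronic energy, between the reactant and the product, each at its lowest located minimum. The blind forecast of -38.0 kcal/mol for the reaction energy in electronic energy between the reactant and the product, each at its lowest located minimum at ωB97M-V/def2-TZVP//B3LYP-D3(BJ)/def2-SVP in the gas phase was 2.0 kcal/mol too high, which counts as a hit.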